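How close can a person come to this step's barrier and its transition state from the drawing alone?

Let us start with what the forecaster could see, and what it could not. It had the structures, the bonds that change, the level and the medium, and it had no number from the calculation. Here is the step it looked at: `N#C[C:8]1=[C:3](C#N)[C@:2]2(c3cccc(Cl)c3)[CH:9]=[CH:4][C@H:1]1[CH2:5][CH2:6]2>>N#C[c:8]1[c:3](C#N)[c:2](-c2cccc(Cl)c2)[cH:9][cH:4][cH:1]1.[CH2:5]=[CH2:6]`.

As drawn, from left to right, this step is a retro-Diels-Alder loss of an alkene from a bicyclooctadiene to an arene.

Read the left side with me. C2 carries the chlorophenyl group and C1 carries a hydrogen, and these two atoms are the bridgeheads. C3 and C8 each bear a cyano group and are joined by a double bond, and C4 and C9 are joined by the other double bond. C5 and C6 form the two-carbon bridge. Two bonds break, C2-C6 and C1-C5, so C5 and C6 leave as ethylene, and the remaining ring carbons end up in the benzene ring on the right.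

The forecaster reasoned that the new benzene ring would drive the step and that the two cyano groups would assist it. It expected the gain from that ring to start paying as the bonds lengthen, and it concluded that this should ease the barrier. The forecaster thought the two breaking bonds would differ. It reasoned that the chlorophenyl group should stabilize any partial radical or cationic character at C2, while C1 would have only its hydrogen. It expected C2-C6 to be stretched more than C1-C5 at the transition state. The forecaster pictured both bonds stretched, with the ring still short of flat and the ethylene double bond still incomplete. It concluded that the transition state would be central.

Now we can open the calculation, and its energies need their terms: the level is ωB97M-V/def2-TZVP//B3LYP-D3(BJ)/def2-SVP in the gas phase and the energies are given in electronic energy, unless something else is named; a barrier is counted from the reactant at its lowest located minimum. The medium comes up briefly. Going from the gas phase to the SMD (solvation model based on density) continuum model of acetonitrile at B3LYP-D3(BJ)/def2-SVP, in electronic energy, moves the barrier, counted from the reactant at its lowest located minimum, by 0.5 kcal/mol, which counts as about the same, and going from the gas phase to the SMD (solvation model based on density) continuum model of toluene at B3LYP-D3(BJ)/def2-SVP, in electronic energy, moves the barrier, counted from the reactant at its lowest located minimum, by 0.1 kcal/mol, which counts as about the same. Next, the height of the climb across the methods: on the geometries optimised at B3LYP-D3(BJ)/def2-SVP, the saddle point's and those of the minima on both sides, the barrier in electronic energy above the reactant at its lowest located minimum in the gas phase comes to 28.4 kcal/mol at B3LYP-D3(BJ)/def2-SVP, 28.9 kcal/mol at B3LYP/6-31G(d), 32.5 kcal/mol at M06-2X/6-311+G(d,p), 32.4 kcal/mol at PBE0-D3(BJ)/def2-TZVP and 35.2 kcal/mol at ωB97M-V/def2-TZVP. The blind forecast of 31.0 kcal/mol for the barrier in electronic energy above the reactant at its lowest located minimum at ωB97M-V/def2-TZVP//B3LYP-D3(BJ)/def2-SVP in the gas phase lies 4.2 kcal/mol under the calculated value.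

Let us turn to the geometry. The bond from C2 to the bridge runs through C2-C6 at 1.58 Å at the reactant end of the path and C2-C6 at 2.19 Å at the transition state. The forecast of 2.30 Å for C2-C6 is 0.11 Å longer than the calculated value and counts as a hit. The other breaking bond runs through C1-C5 at 1.57 Å at the reactant end of the path and C1-C5 at 2.02 Å at the transition state. On the C1 side, the forecast of 2.15 Å for C1-C5 is 0.13 Å longer than the calculated value and counts as a hit.

What remains is the look of the saddle point as a whole. By bond order is meant the Wiberg bond order in the IAO basis, by charge the IAO charge, at B3LYP-D3(BJ)/def2-SVP. The two breaking bonds carry a C2-C6 bond order of 0.42 at the transition state and a C1-C5 bond order of 0.51. The departing bridge has a C5-C6 bond order of 1.41, and the two ring bonds drawn double on the left have a C3-C8 bond order of 1.48 and a C4-C9 bond order of 1.68. At C2 the ring bonds have a C2-C3 bond order of 1.15 and a C2-C9 bond order of 1.19. At C1 they have a C8-C1 bond order of 1.15 and a C1-C4 bond order of 1.18.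

How far has each breaking bond come? C2-C6 has made 55% of its change in bond order, and C1-C5 has made 47% of its change in bond order. On average the two breaking bonds stand at 51% of their change in bond order, and the calculation adds a synchronicity of 0.92 at the transition state. Along the path the bonds change in one stage. The blind forecast that the transition state would be central holds: the transition state is central.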